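In `C[C:6]1=[CH:7]C[CH:8]=[CH:9]1.c1coc(C[CH:1]=[O:2])n1>>C[C:6]1=[CH:9][C@H:8]2C[C@@H:7]1[C@H:1](Cc1ncco1)[O:2]2` a methyl group sits on C6 of the five-membered carbon ring, and a methylene arm sits on the aldehyde carbon C1. That arm ends in a second five-membered ring, one that holds oxygen and nitrogen. In the diene, a methylene unit joins C7 to C8.

The step drawn here, read from left to right, is a hetero-Diels-Alder reaction of a diene with a heterodienophile.

Which bonds change? Two bonds form, C7-C1 and C8-O2. C1-O2 drops to a single bond, C7-C6 and C9-C8 each drop to a single bond, and C6-C9 rises to a double bond. At the transition state the reacting atoms form a ring of six atoms, exo.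

How high should the climb be? The forecaster reasoned that an aldehyde with only an alkyl arm would be a poor dienophile. It reasoned that with no Lewis acid the diene alone would have to polarise the carbonyl along the path. The forecaster expected a barrier above that of an all-carbon cycloaddition.

And how much energy should the step release? The forecaster reasoned that trading a carbonyl pi bond and a carbon-carbon pi bond for two sigma bonds would release energy. It thought that the strong carbonyl pi bond and the bridged product would reduce that gain. It expected a clearly but moderately downhill step.

What does the calculation say about the climb? What follows is electronic energy at ωB97M-V/def2-TZVP on geometries from B3LYP-D3(BJ)/def2-SVP in the gas phase, with each barrier counted from the separated molecules, wherever nothing else is named. The saddle point stands at a barrier of 19.4 kcal/mol above the separated molecules, in electronic energy at ωB97M-V/def2-TZVP//B3LYP-D3(BJ)/def2-SVP in the gas phase. The blind forecast of 24.0 kcal/mol for the barrier in electronic energy above the separated molecules at ωB97M-V/def2-TZVP//B3LYP-D3(BJ)/def2-SVP in the gas phase lies 4.6 kcal/mol over the calculated value.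

What happens when the count starts at the complex? The same saddle point then has a barrier of 24.9 kcal/mol above the complex of the two partners, in electronic energy at ωB97M-V/def2-TZVP//B3LYP-D3(BJ)/def2-SVP in the gas phase. Counted from the complex of the two partners the barrier in electronic energy at B3LYP-D3(BJ)/def2-SVP in the gas phase is 7.9 kcal/mol higher than counted from the separated molecules. The depth of the complex is no sharp number here: in a double-zeta basis close partners borrow each other's basis functions, and that lowers both the complex and the transition state by a few kcal/mol against the separated molecules.

What happens when the geometries stay and the method changes? Side by side, the barrier in electronic energy above the separated molecules in the gas phase, always with the saddle point and the minima on both sides as optimised at B3LYP-D3(BJ)/def2-SVP, comes to 14.8 kcal/mol at B3LYP-D3(BJ)/def2-SVP, 19.4 kcal/mol at M06-2X/6-311+G(d,p), 19.5 kcal/mol at ωB97X-D/6-311+G(d,p), 21.3 kcal/mol at ωB97X-D/def2-TZVP and 19.4 kcal/mol at ωB97M-V/def2-TZVP. Against the number that belongs to the geometries themselves, from B3LYP-D3(BJ)/def2-SVP to M06-2X/6-311+G(d,p)//B3LYP-D3(BJ)/def2-SVP the barrier, counted from the separated molecules, rises by 4.6 kcal/mol; both barriers are in electronic energy in the gas phase. A second functional on the same basis gives a further comparison: from B3LYP-D3(BJ)/def2-SVP to ωB97X-D/6-311+G(d,p)//B3LYP-D3(BJ)/def2-SVP the barrier, counted from the separated molecules, rises by 4.7 kcal/mol; both barriers are in electronic energy in the gas phase. The third comparison keeps that functional and changes the basis: from B3LYP-D3(BJ)/def2-SVP to ωB97X-D/def2-TZVP//B3LYP-D3(BJ)/def2-SVP the barrier, counted from the separated molecules, rises by 6.5 kcal/mol; both barriers are in electronic energy in the gas phase.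

And with a continuum around the molecules? The barrier, counted from the separated molecules, moves by 0.8 kcal/mol on the way from the gas phase into a conductor-like polarizable continuum model of acetonitrile, at B3LYP-D3(BJ)/def2-SVP, in electronic energy: the two values count as about the same, while the barrier, counted from the separated molecules, rises by 1.9 kcal/mol on the way from the gas phase into the SMD (solvation model based on density) continuum model of acetonitrile, at B3LYP-D3(BJ)/def2-SVP, in electronic energy. For the other medium, the barrier, counted from the separated molecules, moves by 0.5 kcal/mol on the way from the gas phase into a conductor-like polarizable continuum model of toluene, at B3LYP-D3(BJ)/def2-SVP, in electronic energy: the two values count as about the same, while the barrier, counted from the separated molecules, rises by 1.5 kcal/mol on the way from the gas phase into the SMD (solvation model based on density) continuum model of toluene, at B3LYP-D3(BJ)/def2-SVP, in electronic energy.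

Where does the step lead? The path ends with a reaction energy that comes to -9.0 kcal/mol between the minima at the two ends of the path, in electronic energy at ωB97M-V/def2-TZVP//B3LYP-D3(BJ)/def2-SVP in the gas phase. The geometries' own method gives a reaction energy that comes to -4.0 kcal/mol between the minima at the two ends of the path, in electronic energy at B3LYP-D3(BJ)/def2-SVP in the gas phase. The separated species show a reaction energy that comes to -15.3 kcal/mol between the separate, relaxed molecules of the two sides, in electronic energy at ωB97M-V/def2-TZVP//B3LYP-D3(BJ)/def2-SVP in the gas phase. The blind forecast of -14.0 kcal/mol for the reaction energy in electronic energy between the separate, relaxed molecules of the two sides at ωB97M-V/def2-TZVP//B3LYP-D3(BJ)/def2-SVP in the gas phase lies 1.3 kcal/mol over the calculated value and counts as a hit.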